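`Br[c:8]1o[cH:5][cH:9][cH:6]1.N#C[CH:4]=[CH2:7]`

Let us start with the bonds. Two new bonds have to form, C8-C4 and C5-C7. Inside the furan ring, C8-C6 drops to a single bond and C9-C5 drops to a single bond, while C6-C9 rises to a double bond. In the alkene, C4-C7 drops to a single bond. On the board we have the bromofuran `Br[c:8]1o[cH:5][cH:9][cH:6]1` and the nitrile-bearing alkene `N#C[CH:4]=[CH2:7]`, and what we draw on the right is the oxygen-bridged bicycle `N#C[C@H:4]1[C@@:8]2(Br)O[C@H:5]([CH:9]=[CH:6]2)[CH2:7]1`. C8 carries the bromine and C4 carries the cyano group, so in the product these two substituted carbons are neighbours. At the saddle point the reacting atoms form a ring of six, and the approach is exo.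

The geometries we work with, saddle point and minima on both sides, were optimised at B3LYP-D3(BJ)/def2-SVP in the gas phase; each further level is a single point on them. Before any energy goes on the board we fix our convention: unless something else is named, an energy here is an electronic energy at B3LYP-D3(BJ)/def2-SVP in the gas phase, and a barrier is counted from the separated molecules.

How high is the climb at the geometry's own level, and what do the other levels make of the same set of structures? For the barriers, keeping the structures of the saddle point and of the minima on both sides as B3LYP-D3(BJ)/def2-SVP gave them, the barrier in electronic energy above the separated molecules in the gas phase is 15.7 kcal/mol at B3LYP-D3(BJ)/def2-SVP, 24.1 kcal/mol at B3LYP/def2-SVP, 15.0 kcal/mol at B3LYP-D3(BJ)/6-31G(d), 16.9 kcal/mol at M06-2X/6-31G(d), 18.8 kcal/mol at ωB97X-D/def2-SVP and 21.8 kcal/mol at ωB97X-D/def2-TZVP.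

What does the step give back once both bonds are closed? At the geometry's own level we find a reaction energy in electronic energy between the separate, relaxed molecules of the two sides at B3LYP-D3(BJ)/def2-SVP in the gas phase that comes to -10.3 kcal/mol. The same question put to the next level brings a reaction energy in electronic energy between the separate, relaxed molecules of the two sides at B3LYP/def2-SVP//B3LYP-D3(BJ)/def2-SVP in the gas phase that comes to -2.1 kcal/mol. Then comes a reaction energy in electronic energy between the separate, relaxed molecules of the two sides at B3LYP-D3(BJ)/6-31G(d)//B3LYP-D3(BJ)/def2-SVP in the gas phase that comes to -12.7 kcal/mol. After it we write a reaction energy in electronic energy between the separate, relaxed molecules of the two sides at M06-2X/6-31G(d)//B3LYP-D3(BJ)/def2-SVP in the gas phase that comes to -17.0 kcal/mol. The last pair of entries begins with a reaction energy in electronic energy between the separate, relaxed molecules of the two sides at ωB97X-D/def2-SVP//B3LYP-D3(BJ)/def2-SVP in the gas phase that comes to -15.5 kcal/mol. It closes with a reaction energy in electronic energy between the separate, relaxed molecules of the two sides at ωB97X-D/def2-TZVP//B3LYP-D3(BJ)/def2-SVP in the gas phase that comes to -12.0 kcal/mol.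

Now we go back to the barriers and ask, level by level in that same order, how each stands beside the geometry's own level. Set against B3LYP-D3(BJ)/def2-SVP, B3LYP/def2-SVP//B3LYP-D3(BJ)/def2-SVP raises the barrier, counted from the separated molecules, by 8.4 kcal/mol, both in electronic energy in the gas phase. Set against B3LYP-D3(BJ)/def2-SVP, B3LYP-D3(BJ)/6-31G(d)//B3LYP-D3(BJ)/def2-SVP moves the barrier, counted from the separated molecules, by 0.8 kcal/mol, which counts as about the same, both in electronic energy in the gas phase. Set against B3LYP-D3(BJ)/def2-SVP, M06-2X/6-31G(d)//B3LYP-D3(BJ)/def2-SVP raises the barrier, counted from the separated molecules, by 1.1 kcal/mol, both in electronic energy in the gas phase. Set against B3LYP-D3(BJ)/def2-SVP, ωB97X-D/def2-SVP//B3LYP-D3(BJ)/def2-SVP raises the barrier, counted from the separated molecules, by 3.1 kcal/mol, both in electronic energy in the gas phase. Set against B3LYP-D3(BJ)/def2-SVP, ωB97X-D/def2-TZVP//B3LYP-D3(BJ)/def2-SVP raises the barrier, counted from the separated molecules, by 6.1 kcal/mol, both in electronic energy in the gas phase.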